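The bonds that have to be made and broken in `CO[C@@:6]1(C)[O:8][O:9][O:2][CH2:5]1>>[O:2]=[CH2:5].CO/[C:6](C)=[O+:8]/[O-:9]` are C6-C5 and O9-O2, both lost on the product side, and C6-O8 and O2-C5, each of which rises to a double bond.

The step drawn here, read from left to right, is a cycloreversion of a primary ozonide to a carbonyl oxide and a carbonyl compound.

The reactant, `CO[C@:6]1(C)[CH2:5][O:2][O:9][O:8]1`, is a five-membered ring of two carbons and three oxygens, running C6, O8, O9, O2, C5 and back to C6. C6 is a stereocentre and carries a methoxy group and a methyl group beyond its two ring bonds; C5 is a methylene carbon with two hydrogens. The product side holds two separate molecules. One is formaldehyde, `[CH2:5]=[O:2]`, made up of C5, its two hydrogens and O2. The other is the carbonyl oxide `CO/[C:6](C)=[O+:8]/[O-:9]`, in which C6 bears the methoxy and methyl groups and is no longer a stereocentre. In this molecule O8 carries a formal positive charge, and O9, at the end of the chain, a formal negative charge.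

The geometries come from B3LYP-D3(BJ)/def2-SVP and stay the same at both levels; reaction energies are differences between the separate, relaxed molecules of the two sides; all energies are electronic energies in the gas phase. For this step the calculation gives a reaction energy of -5.0 kcal/mol at B3LYP-D3(BJ)/def2-SVP and of -3.8 kcal/mol at ωB97M-V/def2-TZVP; the shift is +1.2 kcal/mol. In this class, with 31 steps counted, the median shift is +3.5 kcal/mol, with eight of ten between +2.5 kcal/mol and +4.1 kcal/mol; among those counted, this step lies under that span. On a further step of the class, the class's rule gives that step's reaction energy at ωB97M-V/def2-TZVP as the one at B3LYP-D3(BJ)/def2-SVP plus 3.5 kcal/mol, give or take 1.0 kcal/mol, that span's farthest reach from its median; the margin is on the shift between the two levels alone, not on how accurate either level is. For this step the rule yields -5.0 kcal/mol plus 3.5 kcal/mol, that is -1.5 kcal/mol; at ωB97M-V/def2-TZVP the calculation gives -3.8 kcal/mol, a gap of 2.3 kcal/mol, outside the margin.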